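In `CC(C)(C)O[C:7](=[CH2:3])[CH2:4][Se@@:2](C)=[O:9]` a tert-butoxy group sits on C7, the middle carbon of the three-carbon unit C3, C7, C4. In `CC(C)(C)[C:7](=[CH2:3])[CH2:4][Se@@:2](C)=[O:9]` a tert-butyl group sits on the same carbon, and nothing else differs. In both molecules C7 carries a double bond to C3 and a single bond to C4, and C4 is bonded to selenium, which holds O9 and a methyl group. The step drawn for the tert-butoxy member is `CC(C)(C)O[C:7](=[CH2:3])[CH2:4][Se@@:2](C)=[O:9]>>CC(C)(C)O[C:7]([CH2:3][O:9][Se:2]C)=[CH2:4]`. C3-O9 forms, C4-Se2 breaks, C7-C4 rises to a double bond, and C3-C7 and Se2-O9 drop to single bonds. C7 keeps its three neighbours, while C3 takes on a new bond to O9 and C4 gives up its bond to Se2. The varied group therefore stands on an atom with no bond made or broken, right next to both carbons that have one.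

From the structures one would expect the allyl unit to carry partial cationic character at the transition state. The forecaster reasoned that the oxygen on C7 would feed electron density into this unit and stabilize the transition state, a premise that is probably mistaken, since an allyl cation carries its charge on the end carbons and a donor on the middle carbon does little to stabilize it. The forecaster thought that the tert-butyl group on C7 would make it costly to bend the allyl unit, and that the tert-butoxy group would carry a smaller penalty. The forecaster concluded that the tert-butoxy member would have the lower barrier, and that both effects would open a definite gap.

Barriers are counted from the reactant at its lowest located minimum; unless something else is named they are given in electronic energy, in the gas phase, at ωB97M-V/def2-TZVP//B3LYP-D3(BJ)/def2-SVP. As to the order of the two barriers, the blind forecast that the tert-butoxy member would have the lower barrier does not hold: the barrier in electronic energy above the reactant at its lowest located minimum at ωB97M-V/def2-TZVP//B3LYP-D3(BJ)/def2-SVP in the gas phase for the tert-butyl member, 16.5 kcal/mol, is lower than that for the tert-butoxy member, 23.6 kcal/mol. The blind forecast of 2.0 kcal/mol for the gap by which the tert-butoxy member would lie below the other, both barriers taken in electronic energy above the reactant at its lowest located minimum at ωB97M-V/def2-TZVP//B3LYP-D3(BJ)/def2-SVP in the gas phase, came out 9.1 kcal/mol too large. In the calculation, the barrier in electronic energy above the reactant at its lowest located minimum at ωB97M-V/def2-TZVP//B3LYP-D3(BJ)/def2-SVP in the gas phase of the tert-butyl member lies 7.1 kcal/mol below that of the tert-butoxy member.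

For the two transition states, by bond order is meant the Wiberg bond order in the IAO basis, by charge the IAO charge, at B3LYP-D3(BJ)/def2-SVP. The two members are about the same in the mean share of their change in bond order that the two forming and breaking bonds have made, the charge on Se2 and the charge on O9, all at the transition state. The transition state is central in both members. C4-Se2 is further along than C3-O9 at the transition state of the tert-butoxy member. On how evenly the bonds change, the synchronicity at the transition state of the tert-butoxy member, 0.76, is smaller than that at the transition state of the tert-butyl member, 0.82. The two carbons flanking C7 come next: the charge on C3 at the transition state of the tert-butyl member, -0.18 e, is more positive than that at the transition state of the tert-butoxy member, -0.21 e, and the charge on C4 at the transition state of the tert-butoxy member, -0.32 e, is more negative than that at the transition state of the tert-butyl member, -0.29 e. At the end of the step, the reaction energy in electronic energy between the separate, relaxed molecules of the two sides at ωB97M-V/def2-TZVP//B3LYP-D3(BJ)/def2-SVP in the gas phase for the tert-butyl member, -15.6 kcal/mol, is lower than that for the tert-butoxy member, -12.8 kcal/mol. For comparison, the barrier in electronic energy above the reactant at its lowest located minimum at B3LYP-D3(BJ)/def2-SVP in the gas phase for the tert-butyl member, 9.2 kcal/mol, is lower than that for the tert-butoxy member, 13.4 kcal/mol.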